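What sits on and next to the reacting atoms can be read off the labelled structures: `FC(F)(F)C(F)(F)[C:1](COC/[CH:4]=[CH:6]/[CH:2]=[CH2:7])=[CH2:9]>>FC(F)(F)C(F)(F)[C@@:1]12COC[C@H:4]1[CH:6]=[CH:2][CH2:7][CH2:9]2`. The step drawn here, read from left to right, is an intramolecular Diels-Alder reaction.

The left-hand structure is one open-chain molecule holding both reacting units. The diene consists of the four carbons C4, C6, C2 and C7, with double bonds at C6-C4 and C7-C2 and a single bond at C2-C6. C7 is a methylene end and carries two hydrogens. C6 and C2 each carry one hydrogen and no other group. C4 carries one hydrogen and a methylene group of the tether, and the drawing places that methylene and C2 on opposite sides of the C6-C4 double bond.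

The second reacting unit is the double bond C9-C1. C9 is a methylene end with two hydrogens. C1 carries no hydrogen: it bears a pentafluoroethyl group and the other methylene group of the tether. The pentafluoroethyl group has two fluorines on the carbon joined to C1 and three on the terminal carbon, and no fluorine stands on a reacting atom. The tether links C1 to C4 through three atoms, a methylene group, an ether oxygen and a second methylene group. The oxygen is bonded to neither C1 nor C4.

Two bonds form. C7-C9 forms between the two methylene ends, and C4-C1 forms between the two carbons that bear the tether. As drawn, no bond breaks. C2-C6 rises to a double bond. C6-C4 drops to a single bond, C7-C2 drops to a single bond, and C9-C1 drops to a single bond.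

The right-hand structure is a fused bicycle. A six-membered carbocycle contains C1, C4, C6, C2, C7 and C9, and its one double bond is C2-C6. A five-membered ring holding the oxygen contains C1, C4 and the tether, and it shares the C4-C1 bond with the carbocycle. C1 is now a quaternary carbon bearing the pentafluoroethyl group, a tether methylene, C4 and C9, while C4 keeps its hydrogen. Both C1 and C4 are drawn as stereocentres.

Energies are electronic, at B3LYP-D3(BJ)/def2-SVP in the gas phase, counted from the minimum at the reactant end of the path; how far a bond has come means the share made of its change in Wiberg bond order between the path's two ends. The barrier comes to 17.7 kcal/mol, the reaction energy to -29.6 kcal/mol. The saddle point in numbers: C7-C9 2.25 Å (bond order 0.38) and C4-C1 2.23 Å (bond order 0.32). At the saddle point the two forming bonds have come 36% of their way on the mean; its class, 166 steps computed alike, has a median of 35%, with eight of ten from 33% to 38%: this step lies inside that span. Of these steps the half with a reaction energy of -36.3 kcal/mol or under has its saddle points at a median of 34%, the other half at 37%: in this class the bonds have come less far at the saddle points of the more downhill steps; this step is of the less downhill half. Over 87 classes computed alike the classes' saddle points lie at a median of 27% in the most downhill third of the classes, by their median reaction energies (-107.9 kcal/mol to -31.5 kcal/mol), of 39% in the middle third and of 51% in the third at the uphill end (-9.5 kcal/mol to +39.7 kcal/mol); this step's class, at -36.3 kcal/mol, stands in the first third; for related steps textbooks know this direction, the more downhill the earlier the saddle point, as the Hammond postulate. A next step of this step's class has 3 points to allow for around the class's median: eight of ten or more of its steps keep within that; less far the more downhill that next step is.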